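The forecaster reasoned that the five-membered ring of `[O:5]=[C:6]1[CH2:4][CH:9]=[C:8](c2cc(F)cc(F)c2)[CH2:3]1` would lose its carbonyl carbon C6 as carbon monoxide in a single step. The drawn structures fix the atoms involved. C6 carries O5 and is bonded to C3 and C4. C3 is joined to C8, the ring carbon that bears the difluorophenyl group, and C4 is joined to C9. C8 and C9 share the ring double bond. On the product side stand carbon monoxide, `[C-:6]#[O+:5]`, and the diene `[CH2:4]=[CH:9][C:8](=[CH2:3])c1cc(F)cc(F)c1`. C4-C6 and C3-C6 break, C4-C9 and C8-C3 rise to double bonds, and C9-C8 drops to a single bond.

The forecaster argued that two strong single bonds to a carbonyl carbon would have to be broken. It reasoned that a gain in conjugation and the strong triple bond of carbon monoxide would pay for that cost. From this balance the forecaster judged what the free-energy barrier should be. The forecaster then reasoned that the aryl group would make the two cleavages unequal. If C4-C6 stretched further, radical-like character would spread over C4, C9 and C8, and the aryl ring on C8 could stabilize it. If C3-C6 stretched further, the delocalized fragment would span C3, C8 and C9 with the aryl group on the central atom, where it would help little. The forecaster concluded that C4-C6 would be the longer bond at the transition state and that C3-C6 would be the shorter, and it guessed a length for each. Both bonds should stand beyond a normal single bond and short of being severed. The new diene would have only begun to gain its conjugation, and the carbon-oxygen bond should have only partly shortened. The forecaster pictured a central transition state.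

The calculated path comes next. The path has a single stage. The barrier is the first item, and the convention for all energies belongs in front of it: the level is ωB97M-V/def2-TZVP//B3LYP-D3(BJ)/def2-SVP in the gas phase and the energies are given in free energy (harmonic, 1 atm), unless something else is named; a barrier is counted from the reactant at its lowest located minimum. Keeping the structures of the saddle point and of the minima on both sides as B3LYP-D3(BJ)/def2-SVP gave them, the barrier in free energy (harmonic, 1 atm) above the reactant at its lowest located minimum in the gas phase is 51.8 kcal/mol at B3LYP-D3(BJ)/def2-SVP, 50.8 kcal/mol at B3LYP/6-31G(d), 59.0 kcal/mol at PBE0-D3(BJ)/def2-SVP, 56.2 kcal/mol at ωB97X-D/6-311+G(d,p) and 53.5 kcal/mol at ωB97M-V/def2-TZVP. The blind forecast of 45.0 kcal/mol for the barrier in free energy (harmonic, 1 atm) above the reactant at its lowest located minimum at ωB97M-V/def2-TZVP//B3LYP-D3(BJ)/def2-SVP in the gas phase lies 8.5 kcal/mol under the calculated value. The two sides of the step are then compared as separate molecules, and the calculation has a reaction energy of 11.7 kcal/mol in free energy (harmonic, 1 atm) between the separate, relaxed molecules of the two sides at ωB97M-V/def2-TZVP//B3LYP-D3(BJ)/def2-SVP in the gas phase.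

The geometry of the saddle point is the next item, one breaking bond at a time. Along the path, C4-C6 shows a C4-C6 distance of 1.53 Å at the reactant end of the path and a C4-C6 distance of 2.18 Å at the transition state. The forecast of 2.28 Å for C4-C6 is 0.10 Å longer than the calculated value and counts as a hit. The ring bond on the other side of the carbonyl carbon, C3-C6, shows a C3-C6 distance of 1.53 Å at the reactant end of the path and a C3-C6 distance of 2.08 Å at the transition state. The forecast of 2.02 Å for C3-C6 is 0.06 Å shorter than the calculated value and counts as a hit. Set side by side, C4-C6 at the transition state, 2.18 Å, is longer than C3-C6, 2.08 Å.

The electronic structure of the saddle point comes after the distances. Bond orders are Wiberg bond orders in the IAO basis and charges are IAO charges, at B3LYP-D3(BJ)/def2-SVP. The carbonyl carbon carries a charge of 0.40 e on C6 at the reactant end of the path and a charge of 0.21 e on C6 at the transition state. Its two ring neighbours read as follows: C4 has a charge of -0.30 e on C4 at the reactant end of the path and a charge of -0.27 e on C4 at the transition state, and C3 has a charge of -0.31 e on C3 at the reactant end of the path and a charge of -0.27 e on C3 at the transition state.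

The motion across the saddle point is the following item. The structure has a single imaginary frequency of 493i cm-1. C4-C6 makes up 47% of the stretching of the two breaking bonds in the imaginary mode, and C3-C6 makes up 53% of the stretching of the two breaking bonds in the imaginary mode.

How far the bonds have come remains as the last question. The two bonds to the carbonyl carbon show a C4-C6 bond order of 0.37 at the transition state and a C3-C6 bond order of 0.43. The carbon chain that leaves as the diene has a C4-C9 bond order of 1.46, a C8-C3 bond order of 1.36 and a C9-C8 bond order of 1.36. The departing carbonyl group has a C6-O5 bond order of 2.26. C4-C6 has made 61% of its change in bond order, and C3-C6 has made 55% of its change in bond order. On average the two breaking bonds stand at 58% of their change in bond order. The blind forecast that the transition state would be central holds: this is a central transition state.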